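The forecaster's first thought was that this would be a fragmentation through a ring of six reacting atoms. Let me set the structures down before I retell the rest. The reactant is `C[C:6](C)([CH:2]=[O:3])[CH:9](N)[OH:8]`. The products are `C[C:6](C)=[CH:2][OH:3]` and `N[CH:9]=[O:8]`. I read the bonds off the drawing. O8-H8 breaks. C6-C9 breaks. O3-H8 forms. In the reactant H8 is bonded to O8, and in the product it is bonded to O3. C9 bears the amino group. C6 bears two methyl groups.

Now the barrier, as the forecaster saw it. The forecaster reasoned that the amino group on C9 would act as a donor and would help to push the C6-C9 bond out. It thought that fragmentations of this kind without such a donor would have clearly greater barriers. It also reasoned that the functional should give low barriers where a proton transfer is coupled in. The guessed barrier should therefore lie well beneath the plain case.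

Next the proton. The forecaster pictured a polar transition state, and it expected enolate-like character over C6, C2 and O3. It reasoned that O3 would be basic and would pull on H8. It expected H8 to sit roughly in the middle between the two oxygens, and it guessed that H8 would be slightly closer to O3 than to O8.

Then the look of the transition state. The forecaster expected a nearly balanced reaction energy, because the amide that forms at C9 should be well stabilised. With a proton that it thought to be about evenly shared, it expected a central transition state.

I commit to that as the retelling. Now the calculation.

The energies are electronic energies at B3LYP-D3/TZVP in the gas phase, each side as the set optimised it, each molecule on its own: the energies and the saddle point come from the RGD1 data set, which assigned the saddle point to this reaction with a trained classifier and reports no path followed from it at a DFT level. Ours are the bond orders (Wiberg, IAO basis) and the IAO charges, at B3LYP-D3(BJ)/def2-SVP on the set's geometries.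

I take the geometry of the six-membered ring of reacting atoms. The new bond to the proton comes out as O3-H8 at 1.38 Å at the transition state. On this distance, the forecast of 1.17 Å for O3-H8 was 0.21 Å too short. I move to the old bond of the same proton. The optimised saddle point has O8-H8 at 1.09 Å. The forecast of 1.27 Å for O8-H8 was 0.18 Å too long. The carbon-carbon bond is the third one, and here I find C6-C9 at 2.22 Å.

How far has each bond come? For the two bonds to the proton: O3-H8 has made 29% of its change in bond order, and O8-H8 has made 29% of its change in bond order. For the carbon-carbon bond, C6-C9 has made 63% of its change in bond order. I want one figure for all three, and on average the three forming and breaking bonds stand at 40% of their change in bond order. As to the position of the saddle point, the blind forecast that the transition state would be central holds: this is a central transition state.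

Now the energies. The balance between the two sides is a 6.2 kcal/mol reaction energy. At this level, with the products taken separately, that is more uphill than the near balance that the forecaster expected. The way back has a reverse barrier of 18.7 kcal/mol above the separate products. The forward climb is what I wanted, and the calculation finds a barrier above the reactant that comes to 24.9 kcal/mol. Concerning that height, the blind forecast of 26.0 kcal/mol for the barrier was 1.1 kcal/mol too high, which counts as a hit.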